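`O=[C:3]1[CH2:6][CH:1]=[C:5](C(F)(F)F)[C@H:2](c2ccccc2)[O:8]1>>O=[C:3]=[O:8].FC(F)(F)/[C:5]([CH:1]=[CH2:6])=[CH:2]/c1ccccc1`

`O=[C:3]1[CH2:6][CH:1]=[C:5](Cl)[C@H:2](c2ccccc2)[O:8]1>>O=[C:3]=[O:8].Cl/[C:5]([CH:1]=[CH2:6])=[CH:2]/c1ccccc1`

As drawn, from left to right, either reaction is a retro-hetero-Diels-Alder loss of carbon dioxide from a 3,6-dihydro-2-pyranone to a diene.

One group separates the two starting materials: the trifluoromethyl member has a trifluoromethyl group on C5, and the chloro member has a chloro group on that same carbon. Everything else in the two drawings is the same. Each starting material is a six-membered ring of five carbons and one oxygen. Walking round the ring from the carbonyl carbon C3, you meet the methylene carbon C6, then the alkene carbons C1 and C5, then C2, which carries a phenyl group and one hydrogen, and then the ring oxygen O8, bonded to C3. Two ring bonds break in both reactions: C6-C3 breaks, and C2-O8 breaks. No bond forms between atoms that were apart. C1-C5 drops to a single bond. C6-C1 rises to a double bond, and C5-C2 rises to a double bond as well. O8-C3 rises to a double bond. The varied group stays attached throughout. Its carbon, C5, breaks no bond of its own, and it stands right next to C2, the atom that parts from O8. The products are carbon dioxide, made of C3 with O8 and the carbonyl oxygen, and a diene built on the chain C6, C1, C5, C2, with a methylene end at C6, the phenyl group on C2 and the varied group on C5.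

The level B3LYP-D3(BJ)/def2-SVP and the gas phase hold for every barrier here; gaps of 1.0 kcal/mol or less are left uncalled; the two barriers have one kind of zero: the reactant at its lowest located minimum; both kinds of energy are asked on one set of geometries, optimised at B3LYP-D3(BJ)/def2-SVP, with the harmonic frequencies from there; a free energy here means 298.15 K and an ideal gas at 1 atm for every molecule.

The barriers in electronic energy are 39.0 kcal/mol for the trifluoromethyl member and 39.9 kcal/mol for the chloro member: 0.9 kcal/mol apart, and so too close to call.

In free energy the calculation gives 35.7 kcal/mol for the trifluoromethyl member and 37.1 kcal/mol for the chloro member: the trifluoromethyl member has the lower one, by 1.4 kcal/mol.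

The trifluoromethyl member's barrier moves by -3.3 kcal/mol from electronic energy to free energy, the chloro member's by -2.8 kcal/mol; the gap, the chloro member's barrier less the trifluoromethyl member's, goes from +0.9 kcal/mol to +1.4 kcal/mol: a move of 0.5 kcal/mol.

For the 387 pairs counted in this class, which 306 reactions make up, a gap moves by 0.5 kcal/mol in the median where a barrier moves by 2.1 kcal/mol (sizes alone), and by 1.1 kcal/mol or less in eight pairs of ten; of the 267 pairs whose gap is called in electronic energy, the order is kept in free energy by 242, turned round by 1 and too close to call for 24; this pair is among those counted.

When a further pair of the class is taken up, the estimate of the gap in free energy is the gap in electronic energy, to within 1.1 kcal/mol in eight cases of ten; the barriers themselves move at least twice as far: 2.1 kcal/mol in the median against 0.5 kcal/mol; these numbers leave aside how near the harmonic treatment comes to the truth.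

This pair's gap moves by 0.5 kcal/mol, within the 1.1 kcal/mol that eight of ten keep; and an order that cannot be called in electronic energy is called in free energy: the lower barrier is the trifluoromethyl member's.

How often such an estimate holds was counted on some computed cases of the class; for further cases it may hold less often.

With the geometries unchanged, a better level, ωB97M-V/def2-TZVP, gives electronic barriers of 46.3 kcal/mol for the trifluoromethyl member and 47.5 kcal/mol for the chloro member.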